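`Fc1ccccc1/[CH:4]=[CH:1]/[CH2:9][O:3][CH:6]=[CH2:7]`

The bond C7-C4 has to be made and the bond O3-C9 has to be broken, while C6-O3 rises to a double bond, C9-C1 rises to a double bond, C7-C6 drops to a single bond and C1-C4 drops to a single bond. The reaction as a whole is written `Fc1ccccc1/[CH:4]=[CH:1]/[CH2:9][O:3][CH:6]=[CH2:7]>>Fc1ccccc1[C@@H:4]([CH2:7][CH:6]=[O:3])[CH:1]=[CH2:9]`. The reactant is the ether `C=COC/C=C/c1ccccc1F`, with the labels `Fc1ccccc1/[CH:4]=[CH:1]/[CH2:9][O:3][CH:6]=[CH2:7]`. Its oxygen, O3, joins two carbon chains. On one side stands a vinyl group, in which C6 is bonded to O3 and carries one hydrogen, and C7 is the terminal methylene carbon. On the other side stands the methylene carbon C9, which is bonded to C1, and C1 is joined by a double bond to C4. C1 and C4 each carry one hydrogen. C4 also bears a benzene ring, and that ring has a fluorine atom on the ring carbon next to the point of attachment. This fluorinated aryl group is the sole substituent other than hydrogen on the chain of reacting atoms. That chain runs C4, C1, C9, O3, C6, C7, and its two ends are the atoms joined by the new bond. At the transition state these six atoms form a chair-shaped ring.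

The product is `C=C[C@H](CC=O)c1ccccc1F`, with the labels `Fc1ccccc1[C@@H:4]([CH2:7][CH:6]=[O:3])[CH:1]=[CH2:9]`. It is an aldehyde: C6 is the carbonyl carbon, it carries one hydrogen, and O3, the former ether oxygen, is its carbonyl oxygen. C7 is a methylene carbon between C6 and C4. C4 is a saturated carbon bearing one hydrogen, C7, C1 and the fluorinated aryl group, which stays on this atom with its fluorine in the same ring position. C1 and C9 make up a terminal vinyl group on C4, with C9 as its methylene end. The four groups on C4 are all different, and the product is drawn as a single configuration at this carbon.

This reaction's class has a card, which rests on 55 reactions of our own computing; each is, as drawn, a Claisen-type [3,3]-sigmatropic rearrangement of an allyl vinyl or allyl aryl ether, sulfide or amine, and has a path that joins its two ends; all of them are computed here along the path that passes through a chair-shaped saddle point, start from a 6-substituted allyl vinyl ether, and vary in the (E) group on the end carbon of the allyl part. The level is ωB97M-V/def2-TZVP//B3LYP-D3(BJ)/def2-SVP in the gas phase, the energies are electronic, and a barrier counts from the minimum at the reactant end of the path. The card's median barrier is 31.7 kcal/mol, and eight of ten of its barriers lie between 31.0 kcal/mol and 32.4 kcal/mol. The card's test on itself: each member is left out in turn and given the median of the others; the mean absolute error is 0.4 kcal/mol, and 100% of the estimates lie within two kcal/mol. This reaction's own estimate, made without it, is 31.7 kcal/mol. The calculation gives a barrier of 31.5 kcal/mol. Against the card's middle eight tenths this barrier lies inside the span. At 0.2 kcal/mol too high, the estimate's miss is about as large as the card's mean error of 0.4 kcal/mol. At the saddle point, for C7-C4 eight of ten of the card's reactions have 2.33 Å to 2.39 Å, the card estimates 2.37 Å, and the calculation gives 2.39 Å; for O3-C9 eight of ten of the card's reactions have 1.92 Å to 2.02 Å, the card estimates 1.97 Å, and the calculation gives 1.99 Å. Judged by how far the bond changes have come, the transition state is central.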